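What could the forecaster see, and what was hidden from it? It had the two drawn structures, the bonds that change, the method and the medium, and no number at all. The reactant is `C[C:2]([CH:3](N)[C:9](N)=O)=[C:4]=N` and the product is `[H]/N=[C:4]([C:9](N)=O)/[C:2](C)=[CH:3]\N`. In the reactant, C9 is the carbon of the amide group and is bonded to C3, which also carries an amino group and a hydrogen. C3 is bonded to C2, C2 bears a methyl group, and C2 is doubly bonded to C4, which in turn is doubly bonded to nitrogen. In the product the amide carbon stands on C4. Two bonds are therefore at stake as drawn: C9-C3 breaks and C9-C4 forms. Beside them, C4-C2 drops to a single bond and C2-C3 rises to a double bond. The four reacting atoms C9, C3, C2 and C4 make a four-membered ring at the saddle point.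

What did the forecaster make of this? The forecaster pictured C9 bridging the three-carbon unit, partly detached from C3 and partly attached to C4. It reasoned that the amino group on C3 and the carbonyl group on C9 would buffer whatever charge develops, and that this help should bring the barrier down. It thought the tight ring with two stretched bonds to C9 would nonetheless be costly. The forecaster judged the product to be the more comfortable side, and it expected energy to be released. The forecaster argued that such a release should push the transition state toward the reactant, but that the bridging geometry would keep the two partial bonds alike in length, so it guessed a central transition state. It expected the breaking bond to be the shorter of the two.

What has to be known first is the geometry at the saddle point. The calculation gives lengths of 2.17 Å for C9-C3 and 2.12 Å for C9-C4 at the transition state. Lengths alone do not say how much bonding remains, and for that a definition is needed: by bond order is meant the Wiberg bond order in the IAO basis, by charge the IAO charge, at B3LYP-D3(BJ)/def2-SVP on the data set's geometries. With that in hand, the calculation gives a C9-C3 bond order of 0.33 at the transition state and a C9-C4 bond order of 0.35. On each bond's share of its change: C9-C3 has made 65% of its change in bond order, and C9-C4 has made 37% of its change in bond order. And for the pair: on average the two forming and breaking bonds stand at 51% of their change in bond order. The other two ring bonds show a C4-C2 bond order of 1.53 and a C2-C3 bond order of 1.16. How is charge spread over the bridge? The calculation puts C9 with a charge of 0.28 e, C4 with a charge of 0.16 e and C3 with a charge of 0.02 e.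

Next comes the question of height, and an energy means nothing until its convention is fixed: what follows is electronic energy at B3LYP-D3/TZVP in the gas phase wherever nothing else is named, with each barrier counted from the reactant as the data set optimised it on its own. Bond orders and charges are ours, at B3LYP-D3(BJ)/def2-SVP on the geometries of the RGD1 data set; the energies are that set's own, at B3LYP-D3/TZVP; the set assigned the saddle point to this reaction with a trained classifier, and it reports no path followed from it at a DFT level. The data set lists this step in the opposite direction: the side told here as the reactant is the one that it lists as the product, and the barrier told here is counted from the data set's own energies of the saddle point and of that side. For the shift of the amide carbon the calculation gives a 53.3 kcal/mol barrier in electronic energy at B3LYP-D3/TZVP in the gas phase (above the reactant as the data set optimised it on its own). Between the two sides it gives a -18.8 kcal/mol reaction energy in electronic energy at B3LYP-D3/TZVP in the gas phase (between the molecules of the two sides, each as the data set optimised it on its own). For the way back it gives a reverse barrier of 72.1 kcal/mol in electronic energy at B3LYP-D3/TZVP in the gas phase (above the product as the data set optimised it on its own).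

Now the verdicts, item by item. On the breaking bond: the blind forecast of 2.02 Å for C9-C3 at the transition state was 0.15 Å too short, which counts as a hit. On the forming bond: the forecast of 2.12 Å for C9-C4 was exactly right, which counts as a hit. On the position of the saddle point: the blind forecast that the transition state would be central holds: this is a central transition state. On the height: the blind forecast of 36.0 kcal/mol for the barrier in electronic energy at B3LYP-D3/TZVP in the gas phase (above the reactant as the data set optimised it on its own) was 17.3 kcal/mol too low.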